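I start with the drawing. Here is the step: `C[C:1]#[N+:2][CH-:5]/[CH:4]=[C:7](/c1cccc(F)c1)[CH3:3]>>C/[CH:1]=[N:2]/[CH:5]=[CH:4]\[C:7](c1cccc(F)c1)=[CH2:3]`. I read the left side atom by atom. C1 carries a methyl group and a triple bond to N2. N2 bears the positive formal charge. C5 bears the negative formal charge and one hydrogen, and it stands between N2 and C4. C4 is joined by a double bond to C7. C7 holds two groups: a phenyl ring with fluorine at a meta position, and the methyl group built on C3. H3 is one of the three hydrogens on C3.

Now the right side. The former H3 sits on C1, which also carries its methyl group and a double bond to N2. C5 and C4 share a double bond. C7 and C3 share another, and C3 is now a methylene end. Both formal charges are gone. The fluorophenyl ring stays on C7 on both sides.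

As drawn, from left to right, this step is a [1,6] shift of hydrogen from a methyl group, cis to the dipole on the far carbon of the vinyl group, to the nitrile carbon of a C-vinyl nitrile ylide, giving a 2-azatriene.

I count the drawn changes and commit to them. H3-C1 forms. H3-C3 breaks. C3-C7 rises to a double bond. C4-C5 rises to a double bond. C7-C4 drops to a single bond. C1-N2 drops to a double bond. The chain from C3 to C1 runs through six atoms: C3, C7, C4, C5, N2, C1. H3 has to pass from one end of that chain to the other. That settles the bookkeeping, and I follow H3 along the path.

I fix two conventions now. The bond orders are of Wiberg's kind, in the IAO basis. Unless something else is named, an energy here is an electronic energy at B3LYP-D3(BJ)/def2-SVP in the gas phase and a barrier is counted from the minimum at the reactant end of the path.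

I look at H3 between C3 and C1: the point at 51% of the stretch of the path in which the bonds change has an electronic energy at B3LYP-D3(BJ)/def2-SVP in the gas phase of 8.6 kcal/mol above the minimum at the reactant end of the path, with 1.67 Å for H3-C1 (bond order 0.18), 1.16 Å for H3-C3 (0.76).

Where does the transition state lie? The transition state is reached at 64% of the stretch of the path in which the bonds change.

How high does the path climb there? The climb comes to a barrier of 10.3 kcal/mol at B3LYP-D3(BJ)/def2-SVP in the gas phase, in electronic energy, above the minimum at the reactant end of the path, beside a barrier of 12.0 kcal/mol at ωB97M-V/def2-TZVP//B3LYP-D3(BJ)/def2-SVP in the gas phase, in electronic energy, above the minimum at the reactant end of the path.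

Is the transition state early, central or late? Early or late is judged here by the bond orders: on average the two forming and breaking bonds have come 42% of their way at the transition state (early under 40%, late over 60%), which makes it central; the place on the way, in per cent of the stretch, is a second measure.

I note the shape of the path as well. Along the path the bonds change in one stage.

Now C1 and C3 again, with H3 between them: the point at 75% of the stretch of the path in which the bonds change has an electronic energy at B3LYP-D3(BJ)/def2-SVP in the gas phase of 4.6 kcal/mol above the minimum at the reactant end of the path, with 1.18 Å for H3-C1 (bond order 0.71), 1.58 Å for H3-C3 (0.22).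

The path goes on beyond the point at 75% of that stretch: the energy there is still 21.3 kcal/mol above the minimum at the product end of the path. The step has a -16.7 kcal/mol reaction energy at B3LYP-D3(BJ)/def2-SVP in the gas phase, in electronic energy, between the minima at the two ends of the path. B3LYP-D3(BJ)/def2-SVP puts this step's reaction energy too high: on the same geometries ωB97M-V/def2-TZVP gives -24.4 kcal/mol.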